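The forecaster reasoned from the drawing `FC(F)(F)c1c[c:2]([N:8]=[N+:1]=[N-:9])[n:6]cn1>>FC(F)(F)c1c[c:2]2[n:8][n:1][n:9][n:6]2cn1` that the azide on C2 should swing round until its terminal nitrogen N9 reaches the ring nitrogen N6. As drawn, from left to right, this step is an azide-tetrazole ring closure. The drawn structures settle the connections. N6 is bonded to C2 within the ring, N8 is the azide nitrogen attached to C2, N1 stands in the middle of the azide chain, and N9 ends it. One bond forms, N6-N9, and none breaks. The product `FC(F)(F)c1cc2nnnn2cn1` has a five-membered ring fused to the six-membered ring of the azide `[N-]=[N+]=Nc1cc(C(F)(F)F)ncn1`. That six-membered ring holds two nitrogens and carries the trifluoromethyl group.

The forecaster expected the cost to lie mostly in bending the azide and in losing part of its delocalization. It reasoned that the two ring nitrogens should make the lone pair on N6 less available. The forecaster argued that the trifluoromethyl group would weaken N6 further as a nucleophile, and that this should push the barrier up. The forecaster judged that the same pull would make the closed product less favored, and that the transition state should therefore sit away from a very early position. N6 and N9 should start well apart, and they should end at an ordinary single bond between ring nitrogens. The forecaster pictured a transition state with the new bond roughly half formed and the azide only partly bent. That picture would put N6-N9 at an intermediate distance, and it would place the transition state in the middle of the path.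

For the energies that follow, barriers are counted from the minimum at the reactant end of the path; unless something else is named they are given in electronic energy, in the gas phase, at ωB97M-V/def2-TZVP//B3LYP-D3(BJ)/def2-SVP. The calculation gives a barrier of 21.2 kcal/mol in electronic energy above the minimum at the reactant end of the path at ωB97M-V/def2-TZVP//B3LYP-D3(BJ)/def2-SVP in the gas phase. The blind forecast of 23.0 kcal/mol for the barrier in electronic energy above the minimum at the reactant end of the path at ωB97M-V/def2-TZVP//B3LYP-D3(BJ)/def2-SVP in the gas phase was 1.8 kcal/mol too high, which counts as a hit. The two ends of the step are separated by a -0.3 kcal/mol reaction energy in electronic energy between the minima at the two ends of the path at ωB97M-V/def2-TZVP//B3LYP-D3(BJ)/def2-SVP in the gas phase. The path runs in one stage.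

Turning to geometry, the optimised structure has N6-N9 at 1.94 Å at the transition state. The forecast of 1.95 Å for N6-N9 was 0.01 Å too long, which counts as a hit. The closed ring has N6-N9 at 1.35 Å at the product end of the path.

For the electronic description, charges are IAO charges and bond orders are Wiberg bond orders in the IAO basis, at B3LYP-D3(BJ)/def2-SVP. The new bond shows an N6-N9 bond order of 0.48 at the transition state. Along the azide chain stand a C2-N8 bond order of 1.25 and an N1-N9 bond order of 2.11. On the ring side the computed charges are N6 with a charge of -0.33 e at the reactant end of the path and N6 with a charge of -0.20 e at the transition state. At the azide terminus they are N9 with a charge of -0.10 e at the reactant end of the path and N9 with a charge of -0.04 e at the transition state. N6-N9 stands at 39% of its change in bond order. The blind forecast that the transition state would be central does not hold: the saddle point is early.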